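Look at the two drawings before anything else. In `N#C[C:2]1=[CH:9][CH:1]=[CH:3]C1.FC(F)(F)[CH:7]=[O:6]>>N#C[C@:2]12C[C@H:3]([CH:1]=[CH:9]1)[C@H:7](C(F)(F)F)[O:6]2` a five-membered ring carries two double bonds, and its partner is an aldehyde, `[O:6]=[CH:7]C(F)(F)F`, with a trifluoromethyl group on C7. Two new bonds must be made: C3-C7 forms, and C2-O6 forms. Where does the varied group sit? Directly on C2, an atom that receives a new bond. In one member it is a cyano group, `N#CC1=CC=CC1`; in the other a methyl group, `CC1=CC=CC1`. Nothing else is changed, and in both members the reacting atoms form a ring of six atoms at an endo transition state.

What would you say from the drawings alone? The forecaster reasoned that the trifluoromethyl group pulls density out of the carbonyl group and that the ring compound would have to act as the electron donor. It expected positive character to build up on C2 while the partners approach. A methyl group there should feed density into that position and should support such a charge. A cyano group would withdraw density, the forecaster argued, and would also stabilise the starting ring compound by a conjugation that would have to be given up. The forecaster judged the two groups alike in size and expected the electronic contrast to decide. The methyl member would therefore have the lower barrier, by a clear margin.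

A word on conventions: unless something else is named, an energy here is an electronic energy at ωB97M-V/def2-TZVP on geometries from B3LYP-D3(BJ)/def2-SVP in the gas phase, and a barrier is counted from the separated molecules. On the ranking, the blind forecast that the methyl member would have the lower barrier holds: the barrier in electronic energy above the separated molecules at ωB97M-V/def2-TZVP//B3LYP-D3(BJ)/def2-SVP in the gas phase for the cyano member, 15.6 kcal/mol, is higher than that for the methyl member, 6.8 kcal/mol. Going from one member to the other, the barrier in electronic energy above the separated molecules at ωB97M-V/def2-TZVP//B3LYP-D3(BJ)/def2-SVP in the gas phase of the cyano member lies 8.8 kcal/mol above that of the methyl member. The blind forecast of 4.0 kcal/mol for the gap by which the methyl member would lie below the other, both barriers taken in electronic energy above the separated molecules at ωB97M-V/def2-TZVP//B3LYP-D3(BJ)/def2-SVP in the gas phase, came out 4.8 kcal/mol too small.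

Now to the two transition states, and you may compare them yourself. One more convention is needed: by bond order is meant the Wiberg bond order in the IAO basis, by charge the IAO charge, at B3LYP-D3(BJ)/def2-SVP. The group stands on C2. The bond to ask about is C2-O6, and the optimised structures show that C2-O6 at the transition state of the methyl member, 2.21 Å, is longer than that bond at the transition state of the cyano member, 2.15 Å. And the other new bond? Here C3-C7 at the transition state of the cyano member, 1.89 Å, is shorter than that bond at the transition state of the methyl member, 1.94 Å. Within the cyano member, C3-C7 is further along than C2-O6 at the transition state of the cyano member, and the transition state of the cyano member is central. Turning to the other one, at the transition state of the methyl member, C2-O6 is less advanced than C3-C7, and the transition state of the methyl member is early.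

What charge sits on the reacting atoms? On the substituted carbon, the charge on C2 at the transition state of the cyano member, 0.09 e, is more negative than that at the transition state of the methyl member, 0.16 e. On the oxygen, the charge on O6 at the transition state of the cyano member, -0.46 e, is more positive than that at the transition state of the methyl member, -0.49 e. For the remaining pair of atoms, the two members are about the same in the charge on C3 and the charge on C7, all at the transition state.

Where does each step end? In the calculation, the reaction energy in electronic energy between the separate, relaxed molecules of the two sides at ωB97M-V/def2-TZVP//B3LYP-D3(BJ)/def2-SVP in the gas phase for the methyl member, -22.4 kcal/mol, is lower than that for the cyano member, -13.3 kcal/mol. Finally, at the level of the geometries themselves, the barrier in electronic energy above the separated molecules at B3LYP-D3(BJ)/def2-SVP in the gas phase for the methyl member, 2.8 kcal/mol, is lower than that for the cyano member, 11.6 kcal/mol.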